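`C[N:2]([SiH3:4])[C:7](c1cccc(Cl)c1)=[O:5]`

Nitrogen N2 carries a methyl group and a silyl group, and it is bonded to C7. C7 carries an aryl ring with a chlorine on it and a double bond to O5. The silicon Si4 bears three hydrogens and, on the left of the drawing, has no bond to O5. The step reads `C[N:2]([SiH3:4])[C:7](c1cccc(Cl)c1)=[O:5]>>C/[N:2]=[C:7](\c1cccc(Cl)c1)[O:5][SiH3:4]`.

The step drawn here, read from left to right, is a 1,3-shift of a silyl group from nitrogen to oxygen.

Si4-O5 forms and Si4-N2 breaks. N2-C7 rises to a double bond, and C7-O5 drops to a single bond. The aryl ring and the methyl group stay where they are drawn.

What should such a shift look like from the structures alone? One would expect Si4 to bind N2 and O5 at once in the transition state. The forecaster reasoned that silicon should make the new bond before it fully lets go of the old one, so that Si4-O5 would change earlier along the path than Si4-N2. Since the product should lie close in energy to the reactant and silicon should be bonded to both ends, the transition state should stand centrally on the path. A single stage would be expected, with no plateau like an intermediate. The forecaster thought that reworking the amide unit should cost energy, and that silicon taking on extra coordination should keep that cost down. It guessed a figure for the barrier on those lines.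

Now to the calculation. What follows is electronic energy at B3LYP-D3(BJ)/def2-SVP in the gas phase wherever nothing else is named, with each barrier counted from the minimum at the reactant end of the path. The bond orders are of Wiberg's kind, in the IAO basis.

Where does the transition state lie? The transition state lies at 48% of the stretch of the path in which the bonds change. Look at Si4 and its two neighbours O5 and N2 there: 48% into the stretch of the path in which the bonds change, the electronic energy at B3LYP-D3(BJ)/def2-SVP in the gas phase stands at 11.9 kcal/mol above the minimum at the reactant end of the path; Si4-O5 is 1.92 Å long (bond order 0.46), Si4-N2 is 2.01 Å long (0.47).

How high is the barrier? The calculation gives a 10.3 kcal/mol barrier in electronic energy above the minimum at the reactant end of the path at ωB97M-V/def2-TZVP//B3LYP-D3(BJ)/def2-SVP in the gas phase. Beside it stands an 11.9 kcal/mol barrier in electronic energy above the minimum at the reactant end of the path at B3LYP-D3(BJ)/def2-SVP in the gas phase. The blind forecast of 24.0 kcal/mol for the barrier in electronic energy above the minimum at the reactant end of the path at B3LYP-D3(BJ)/def2-SVP in the gas phase lies 12.1 kcal/mol over the calculated value.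

On the place of the saddle point, the blind forecast that the transition state would be central holds: judged by how far the bond changes have come at the transition state, 53% on average (under 40% early, over 60% late), the transition state is central; the per cent of the stretch says where it lies on the way, which is another measure.

Now the two bonds at silicon, each on its own. Si4-O5 reaches half of its change at 42% of the stretch of the path in which the bonds change, and Si4-N2 reaches half of its change at 50% of that stretch. The blind forecast that Si4-O5 would change before Si4-N2 along the path has the numbers leaning in its favour: they put Si4-O5 ahead, though not by enough on every measure for a firm call.

What shape does the path have? The forecast that the path would run in one stage holds: the path runs in one stage.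

Beyond the transition state, look again at Si4-O5 and Si4-N2: 98% into the stretch of the path in which the bonds change, the electronic energy at B3LYP-D3(BJ)/def2-SVP in the gas phase stands at 5.9 kcal/mol above the minimum at the reactant end of the path; Si4-O5 is 1.74 Å long (bond order 0.70), Si4-N2 is 2.52 Å long (0.14). The whole step carries a reaction energy in electronic energy between the minima at the two ends of the path at B3LYP-D3(BJ)/def2-SVP in the gas phase that comes to 4.7 kcal/mol.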